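Notes for later, on what "the barrier" actually means for one saddle point.

Start with the drawing: `CC[C:7]([CH:1]=[CH2:5])=[CH2:8].CO/[CH:4]=[CH:9]/C#N>>CC[C:7]1=[CH:1][CH2:5][C@@H:9](C#N)[C@H:4](OC)[CH2:8]1`. An ethyl group sits on C7, right next to the methylene end C8, and the other methylene end, C5, hangs on C1. On the other partner, C4 carries the methoxy group and C9 carries the cyano group. C5-C9 and C8-C4 are the two new bonds, and a six-membered ring closes. C1-C7 rises to a double bond. C5-C1 drops to a single bond, C7-C8 drops to a single bond, and C9-C4 drops to a single bond. At the transition state the reacting atoms form a ring of six atoms, endo with the cyano group as reference.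

As drawn, from left to right, this step is a Diels-Alder reaction.

How high is the barrier? Which kind of energy goes with that number, and from which zero is it counted?

Unless the sentence names something else, read every energy as electronic energy at ωB97M-V/def2-TZVP on geometries from B3LYP-D3(BJ)/def2-SVP in the gas phase and every barrier as measured from the separated molecules. For this saddle point the calculation gives a 26.3 kcal/mol barrier at ωB97M-V/def2-TZVP//B3LYP-D3(BJ)/def2-SVP in the gas phase, in electronic energy, above the separated molecules. Next comes a 27.5 kcal/mol barrier at ωB97M-V/def2-TZVP//B3LYP-D3(BJ)/def2-SVP in the gas phase, in electronic energy with zero-point energy, above the separated molecules. One kind along, the saddle point has a 26.8 kcal/mol barrier at ωB97M-V/def2-TZVP//B3LYP-D3(BJ)/def2-SVP in the gas phase, in enthalpy, above the separated molecules.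

The free energy of activation is the Gibbs energy difference between the saddle point and the starting state at a stated temperature and standard state, the quantity a rate constant depends on. Here the plain version is a 40.6 kcal/mol barrier at ωB97M-V/def2-TZVP//B3LYP-D3(BJ)/def2-SVP in the gas phase, in free energy (harmonic, 1 atm), above the separated molecules. Swapping the treatment of the low modes gives a 41.3 kcal/mol barrier at ωB97M-V/def2-TZVP//B3LYP-D3(BJ)/def2-SVP in the gas phase, in free energy (low modes after Grimme, 1 atm), above the separated molecules. With the other standard state there are two values again: a 38.7 kcal/mol barrier at ωB97M-V/def2-TZVP//B3LYP-D3(BJ)/def2-SVP in the gas phase, in free energy (harmonic, 1 M), above the separated molecules and a 39.4 kcal/mol barrier at ωB97M-V/def2-TZVP//B3LYP-D3(BJ)/def2-SVP in the gas phase, in free energy (low modes after Grimme, 1 M), above the separated molecules.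

Everything so far counts from the separated molecules. The two partners also form a complex, a minimum at the reactant end of the path, and that gives a second zero. Taking that minimum as the start, the calculation has a 28.7 kcal/mol barrier at ωB97M-V/def2-TZVP//B3LYP-D3(BJ)/def2-SVP in the gas phase, in electronic energy, above the complex of the two partners. The free-energy counterpart is a 33.3 kcal/mol barrier at ωB97M-V/def2-TZVP//B3LYP-D3(BJ)/def2-SVP in the gas phase, in free energy (harmonic, 1 atm), above the complex of the two partners. Swapping the low-mode treatment here gives a 31.8 kcal/mol barrier at ωB97M-V/def2-TZVP//B3LYP-D3(BJ)/def2-SVP in the gas phase, in free energy (low modes after Grimme, 1 atm), above the complex of the two partners.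

How far apart do the two zeros lie? Counted from the complex of the two partners the barrier in electronic energy at B3LYP-D3(BJ)/def2-SVP in the gas phase is 3.5 kcal/mol higher than counted from the separated molecules. Keep basis-set superposition in mind: with a double-zeta basis, partners that sit close use each other's basis functions, so the complex and the saddle point both come out a few kcal/mol too low relative to the separated molecules.

Where does the step lead? It ends at the ring `CCC1=CC[C@@H](C#N)[C@H](OC)C1`.

The step has a -32.6 kcal/mol reaction energy at ωB97M-V/def2-TZVP//B3LYP-D3(BJ)/def2-SVP in the gas phase, in electronic energy, between the minima at the two ends of the path.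

The path shows a -28.6 kcal/mol reaction energy at B3LYP-D3(BJ)/def2-SVP in the gas phase, in electronic energy, between the minima at the two ends of the path.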